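Both members share one skeleton, and the drawn structures give the essentials. In the hydroxy member, `C[N:3](/[C:4](N)=[N:7]/N)[CH2:6]O`, the methylene carbon C6 is bonded to N3, which also carries a methyl group and is attached to C4. C4 bears an amino group and is doubly bonded to N7, and N7 in turn carries an amino group. In the product, `C/[N:3]=[C:4](\N)[N:7](N)[CH2:6]O`, C6 is bonded to N7. Between the two drawings C6-N7 forms and C6-N3 breaks, while N3-C4 rises to a double bond and C4-N7 drops to a single bond. The four reacting atoms C6, N3, C4 and N7 make up a ring of four atoms at the saddle point. The methyl member, `C[N:3](/[C:4](N)=[N:7]/N)[CH2:6]C`, undergoes the same change to give `C/[N:3]=[C:4](\N)[N:7](N)[CH2:6]C`. The one difference is the group on C6, a hydroxy group or a methyl group, and it stands directly on the atom that exchanges one nitrogen for the other.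

From the structures alone, the forecaster pictured C6 at the saddle point as partly bonded to both nitrogens and expected it to carry a partial positive charge. The forecaster reasoned that a methyl group would steady such a carbon only weakly. It reasoned that the lone pairs of the oxygen could lean toward the emptying orbital on C6 and should reduce the cost of the partly bonded arrangement. The forecaster thought that the hydroxy reactant would also be somewhat stabilised, and that this would trim the advantage without removing it.

For the energies a convention is needed: what follows is electronic energy at B3LYP-D3/TZVP in the gas phase wherever nothing else is named, with each barrier counted from the reactant as the data set optimised it on its own. The energies are the RGD1 data set's own, at B3LYP-D3/TZVP; the set assigned each saddle point to its reaction with a trained classifier and reports no path followed from any of them at a DFT level; bond orders and charges are ours, at B3LYP-D3(BJ)/def2-SVP on the data set's geometries. On which member has the advantage: the blind forecast that the hydroxy member would have the lower barrier holds: the barrier in electronic energy at B3LYP-D3/TZVP in the gas phase (above the reactant as the data set optimised it on its own) for the methyl member, 64.8 kcal/mol, is higher than that for the hydroxy member, 62.8 kcal/mol. The calculation gives the difference directly: the barrier in electronic energy at B3LYP-D3/TZVP in the gas phase (above the reactant as the data set optimised it on its own) of the hydroxy member lies 2.0 kcal/mol below that of the methyl member. On the size of the gap: the blind forecast of 4.0 kcal/mol for the gap by which the hydroxy member would lie below the other, both barriers taken in electronic energy at B3LYP-D3/TZVP in the gas phase (above the reactant as the data set optimised it on its own), came out 2.0 kcal/mol too large, which counts as a hit.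

The two saddle points can now be set side by side, and one definition comes before that: by bond order is meant the Wiberg bond order in the IAO basis, by charge the IAO charge, at B3LYP-D3(BJ)/def2-SVP on the data set's geometries. The varied group stands on C6, and both bonds to C6 are in question. In the hydroxy case, at the transition state of the hydroxy member, C6-N7 is less advanced than C6-N3, and on average the two forming and breaking bonds stand at 55% of their change in bond order at the transition state of the hydroxy member. In the methyl case, C6-N3 is further along than C6-N7 at the transition state of the methyl member, and on average the two forming and breaking bonds stand at 50% of their change in bond order at the transition state of the methyl member. As to position, the transition state is central in both members. On how evenly the bonds change, the synchronicity at the transition state of the methyl member, 0.77, is larger than that at the transition state of the hydroxy member, 0.66.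

The charges on the reacting atoms come next. On the migrating carbon the calculation finds that the charge on C6 at the transition state of the methyl member, -0.11 e, is more negative than that at the transition state of the hydroxy member, 0.07 e. By this measure, the forecast of a partial positive charge on C6 holds for the hydroxy member but not for the methyl member. The nitrogen that gives up the carbon shows a charge of -0.39 e on N3 at the transition state of the hydroxy member and a charge of -0.37 e on N3 at the transition state of the methyl member. On the receiving nitrogen, the charge on N7 at the transition state of the methyl member, -0.33 e, is more positive than that at the transition state of the hydroxy member, -0.37 e. For the two sides of the step, the calculation finds that the reaction energy in electronic energy at B3LYP-D3/TZVP in the gas phase (between the molecules of the two sides, each as the data set optimised it on its own) for the methyl member, -0.3 kcal/mol, is lower than that for the hydroxy member, 1.0 kcal/mol.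

Which of these charges goes along with the barrier in this pair?

In this pair the lower barrier in electronic energy at B3LYP-D3/TZVP in the gas phase goes with the more negative charge on N7 at the transition state.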